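Notes for later: one saddle point, many barriers. What sits where in `Clc1cccc([N:5]=[N+:1]=[N-:9])c1.c1cc([C:2]#[CH:6])co1>>Clc1cccc(-[n:5]2[n:1][n:9][cH:6][c:2]2-c2ccoc2)c1`: N5 carries the chlorophenyl ring and N9 is the bare azide end. C2 carries the furan ring, and C6 carries only its hydrogen. The two new bonds are N5-C2 and N9-C6. The product has a five-membered ring of three nitrogens and two carbons, with the chlorophenyl and furan rings on neighbouring ring atoms.

As drawn, from left to right, this step is a 1,3-dipolar cycloaddition of an azide to an alkyne.

The forecaster reasoned that bending the alkyne away from linearity would make up much of the climb. It reasoned that the rings on N5 and C2 would get in each other's way and push the barrier up further. The forecaster expected the trade of two pi bonds for two new sigma bonds to give a negative reaction energy. It thought that the two neighbouring rings would twist and cost some conjugation.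

Convention from here on: energies are given in electronic energy at ωB97M-V/def2-TZVP//B3LYP-D3(BJ)/def2-SVP in the gas phase and a barrier is counted from the separated molecules, unless something else is named. The calculation arrives at a barrier that comes to 18.7 kcal/mol above the separated molecules, in electronic energy at ωB97M-V/def2-TZVP//B3LYP-D3(BJ)/def2-SVP in the gas phase. The blind forecast of 26.0 kcal/mol for the barrier in electronic energy above the separated molecules at ωB97M-V/def2-TZVP//B3LYP-D3(BJ)/def2-SVP in the gas phase came out 7.3 kcal/mol too high.

Now the kinds of energy, one at a time. Zero-point energy comes in with a barrier that comes to 19.2 kcal/mol above the separated molecules, in electronic energy with zero-point energy at ωB97M-V/def2-TZVP//B3LYP-D3(BJ)/def2-SVP in the gas phase. Enthalpy brings a barrier that comes to 18.9 kcal/mol above the separated molecules, in enthalpy at ωB97M-V/def2-TZVP//B3LYP-D3(BJ)/def2-SVP in the gas phase. The harmonic treatment then gives a barrier that comes to 31.8 kcal/mol above the separated molecules, in free energy (harmonic, 1 atm) at ωB97M-V/def2-TZVP//B3LYP-D3(BJ)/def2-SVP in the gas phase. Treating the low modes separately gives a barrier that comes to 33.2 kcal/mol above the separated molecules, in free energy (low modes after Grimme, 1 atm) at ωB97M-V/def2-TZVP//B3LYP-D3(BJ)/def2-SVP in the gas phase.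

The standard state of a free energy is the reference pressure or concentration at which each species is taken to stand, and a dissolved species is referred to a fixed concentration. Switching the standard state, the harmonic route has a barrier that comes to 29.9 kcal/mol above the separated molecules, in free energy (harmonic, 1 M) at ωB97M-V/def2-TZVP//B3LYP-D3(BJ)/def2-SVP in the gas phase. The low-mode route ends on a barrier that comes to 31.3 kcal/mol above the separated molecules, in free energy (low modes after Grimme, 1 M) at ωB97M-V/def2-TZVP//B3LYP-D3(BJ)/def2-SVP in the gas phase.

Next, the same structures under other functionals: on the geometries optimised at B3LYP-D3(BJ)/def2-SVP, the saddle point's and those of the minima on both sides, the barrier in electronic energy above the separated molecules in the gas phase comes to 12.0 kcal/mol at B3LYP-D3(BJ)/def2-SVP, 10.0 kcal/mol at B3LYP-D3(BJ)/6-31G(d), 15.3 kcal/mol at PBE0-D3(BJ)/def2-TZVP, 16.7 kcal/mol at ωB97X-D/def2-SVP and 18.7 kcal/mol at ωB97M-V/def2-TZVP. Each one can also be read as a step away from the geometry's own level. For the small double-zeta basis, going from B3LYP-D3(BJ)/def2-SVP to B3LYP-D3(BJ)/6-31G(d)//B3LYP-D3(BJ)/def2-SVP, in electronic energy in the gas phase, lowers the barrier, counted from the separated molecules, by 2.0 kcal/mol. For the hybrid with the triple-zeta basis, going from B3LYP-D3(BJ)/def2-SVP to PBE0-D3(BJ)/def2-TZVP//B3LYP-D3(BJ)/def2-SVP, in electronic energy in the gas phase, raises the barrier, counted from the separated molecules, by 3.3 kcal/mol. For the range-separated functional, going from B3LYP-D3(BJ)/def2-SVP to ωB97X-D/def2-SVP//B3LYP-D3(BJ)/def2-SVP, in electronic energy in the gas phase, raises the barrier, counted from the separated molecules, by 4.7 kcal/mol.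

Solvent comes last. Going from the gas phase to a conductor-like polarizable continuum model of acetonitrile at B3LYP-D3(BJ)/def2-SVP, in electronic energy, raises the barrier, counted from the separated molecules, by 2.0 kcal/mol. Going from the gas phase to a conductor-like polarizable continuum model of toluene at B3LYP-D3(BJ)/def2-SVP, in electronic energy, raises the barrier, counted from the separated molecules, by 1.1 kcal/mol. Going from the gas phase to the SMD (solvation model based on density) continuum model of toluene at B3LYP-D3(BJ)/def2-SVP, in electronic energy, moves the barrier, counted from the separated molecules, by 0.2 kcal/mol: the two values count as about the same.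

The step leads to `Clc1cccc(-n2nncc2-c2ccoc2)c1`. The geometry's level gives a -59.9 kcal/mol reaction energy between the minima at the two ends of the path, in electronic energy at B3LYP-D3(BJ)/def2-SVP in the gas phase. The path ends with a -62.8 kcal/mol reaction energy between the minima at the two ends of the path, in electronic energy at ωB97M-V/def2-TZVP//B3LYP-D3(BJ)/def2-SVP in the gas phase. The relaxed molecules show a -70.8 kcal/mol reaction energy between the separate, relaxed molecules of the two sides, in electronic energy at ωB97M-V/def2-TZVP//B3LYP-D3(BJ)/def2-SVP in the gas phase. The blind forecast of -55.0 kcal/mol for the reaction energy in electronic energy between the separate, relaxed molecules of the two sides at ωB97M-V/def2-TZVP//B3LYP-D3(BJ)/def2-SVP in the gas phase came out 15.8 kcal/mol too high.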